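Question: for the step `COC(=O)[C:7]1=[C:10](C(C)=O)[N:1](C)[C:9](=[O:2])[C:8]1=[O:3]>>COC(=O)[C:7](/[C:10](C(C)=O)=[N:1]/C)=[C:8]=[O:3].[C-:9]#[O+:2]`, how high is the barrier and what does the transition state look like?

The forecaster could see the drawn structures, the bonds that change, the level, the medium and what was asked; it could see no number of the calculation. The step drawn here, read from left to right, is a loss of carbon monoxide from a pyrrole-2,3-dione to an imidoylketene.

The reactant holds a five-membered ring with two neighbouring carbonyl groups. Going round it from N1 one meets C9, which bears O2, then C8, which bears O3, then C7 with the ester group, then C10 with the acetyl group, and C10 closes the ring back to N1, which bears a methyl group. N1-C9 and C9-C8 break, so C9 leaves with O2 as carbon monoxide. N1-C10 rises to a double bond, C8-C7 rises to a double bond and C7-C10 drops to a single bond, so the open chain carries an imine at N1 and a ketene ending in O3, while C9-O2 rises to a triple bond.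

The forecaster reasoned that a link between two carbonyl carbons would be weak, so it expected C9-C8 to be considerably stretched at the transition state. The forecaster thought of N1-C9 as an amide bond stiffened by the nitrogen lone pair, and it expected that bond to stretch less than C9-C8. The forecaster reasoned that the products would lie somewhat above the reactant, and it expected a central transition state. The forecaster judged that this ring should give up carbon monoxide only with difficulty, and it guessed a value for the barrier.

The energies come next. Energies are given in electronic energy at ωB97M-V/def2-TZVP//B3LYP-D3(BJ)/def2-SVP in the gas phase, unless something else is named, and a barrier is counted from the reactant at its lowest located minimum. For the step as a whole, the calculation has a 27.8 kcal/mol reaction energy in electronic energy between the separate, relaxed molecules of the two sides at ωB97M-V/def2-TZVP//B3LYP-D3(BJ)/def2-SVP in the gas phase. The height of the saddle point is the next question. Keeping the structures of the saddle point and of the minima on both sides as B3LYP-D3(BJ)/def2-SVP gave them, the barrier in electronic energy above the reactant at its lowest located minimum in the gas phase is 43.5 kcal/mol at B3LYP-D3(BJ)/def2-SVP, 40.8 kcal/mol at B3LYP-D3(BJ)/6-31G(d), 38.1 kcal/mol at B3LYP-D3(BJ)/def2-TZVP, 46.4 kcal/mol at PBE0-D3(BJ)/def2-TZVP and 40.5 kcal/mol at ωB97M-V/def2-TZVP. The blind forecast of 36.0 kcal/mol for the barrier in electronic energy above the reactant at its lowest located minimum at ωB97M-V/def2-TZVP//B3LYP-D3(BJ)/def2-SVP in the gas phase lies 4.5 kcal/mol under the calculated value.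

Continuum media are the next question. Going from the gas phase to a conductor-like polarizable continuum model of toluene at B3LYP-D3(BJ)/def2-SVP, in electronic energy, raises the barrier, counted from the reactant at its lowest located minimum, by 2.6 kcal/mol, and going from the gas phase to the SMD (solvation model based on density) continuum model of toluene at B3LYP-D3(BJ)/def2-SVP, in electronic energy, raises the barrier, counted from the reactant at its lowest located minimum, by 4.1 kcal/mol. Likewise, going from the gas phase to a conductor-like polarizable continuum model of acetonitrile at B3LYP-D3(BJ)/def2-SVP, in electronic energy, raises the barrier, counted from the reactant at its lowest located minimum, by 4.7 kcal/mol, and going from the gas phase to the SMD (solvation model based on density) continuum model of acetonitrile at B3LYP-D3(BJ)/def2-SVP, in electronic energy, raises the barrier, counted from the reactant at its lowest located minimum, by 6.5 kcal/mol.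

Now the saddle point itself. The optimised structure has a single imaginary frequency of 195i cm-1, and along the path the bonds change in one stage. The motion in that mode divides between the two bonds that break. N1-C9 makes up 39% of the stretching of the two breaking bonds in the imaginary mode, and C9-C8 makes up 61% of the stretching of the two breaking bonds in the imaginary mode.

The geometry starts from N1-C9 at 1.40 Å at the reactant end of the path and C9-C8 at 1.57 Å. The saddle point has N1-C9 at 2.12 Å at the transition state. The forecast of 1.72 Å for N1-C9 is 0.40 Å shorter than the calculated value. For the other breaking bond, the structure has C9-C8 at 2.32 Å. The forecast of 2.10 Å for C9-C8 is 0.22 Å shorter than the calculated value.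

Bond orders describe the same structure. By bond order is meant the Wiberg bond order in the IAO basis, by charge the IAO charge, at B3LYP-D3(BJ)/def2-SVP. The bond order of N1-C9 at the transition state, 0.29, is larger than that of C9-C8, 0.21. Within the chain that opens, the saddle point shows an N1-C10 bond order of 1.74 at the transition state, a C8-C7 bond order of 1.42 and a C7-C10 bond order of 1.09. For the two carbon-oxygen bonds the values are a C9-O2 bond order of 2.34 and a C8-O3 bond order of 2.07.

The charges come in pairs. For the departing carbon there is a charge of 0.38 e on C9 at the reactant end of the path beside a charge of 0.17 e on C9 at the transition state. For the nitrogen there is a charge of -0.14 e on N1 at the reactant end of the path beside a charge of -0.22 e on N1 at the transition state. For the ketene carbon there is a charge of 0.31 e on C8 at the reactant end of the path beside a charge of 0.47 e on C8 at the transition state.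

What remains is the position of the saddle point on the path. N1-C9 has covered 74% of the way to its product bond order, and C9-C8 has covered 76% of the way to its product bond order. The two bonds have a synchronicity of 0.99 at the transition state. On average the two breaking bonds stand at 75% of their change in bond order at the transition state. The blind forecast that the transition state would be central does not hold: the transition state is late.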